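`C[C:5](C)=[C:7]=O.CC(=O)[C:3]#[CH:8]`

Two methyl groups sit on C5 of the ketene `C[C:5](C)=[C:7]=O`, and C5 is double-bonded to C7, which is double-bonded in turn to oxygen. On the other partner, the alkyne `[CH:8]#[C:3]C(C)=O`, an acetyl group sits on C3, and C8 at the other end of the triple bond carries a single hydrogen. The reaction as drawn, with the reacting atoms labelled, is `C[C:5](C)=[C:7]=O.CC(=O)[C:3]#[CH:8]>>CC(=O)[C:3]1=[CH:8][C:7](=O)[C:5]1(C)C`. The step drawn here, read from left to right, is a [2+2] cycloaddition of a ketene with an alkyne to a cyclobutenone.

The product `CC(=O)[C:3]1=[CH:8][C:7](=O)[C:5]1(C)C` has a four-membered ring made of C3, C8, C7 and C5. Two bonds are new on this side: C5-C3 joins the methyl-bearing carbon of the ketene to the acetyl-bearing carbon of the alkyne, and C7-C8 joins the carbon that holds the oxygen to the carbon that holds the hydrogen. No bond is gone outright. What goes is one bond from each multiple link: C5-C7, double in the ketene, drops to a single bond, and C3-C8, triple in the alkyne, is drawn double in the ring. Both carbons of the ketene end up in the ring, with the oxygen on C7 outside it as a ring ketone. Both carbons of the alkyne end up in the ring as well, with the acetyl group outside it on C3.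

Electronic energies in the gas phase are used throughout; only the level of the energy changes: the geometries are those of B3LYP-D3(BJ)/def2-SVP; by reaction energy is meant the difference between the separate, relaxed molecules of the two sides. This step's reaction energy reads -48.7 kcal/mol at B3LYP-D3(BJ)/def2-SVP and -41.0 kcal/mol at B3LYP-D3(BJ)/def2-TZVP: a shift of +7.7 kcal/mol. For this class (76 counted steps), the median shift is +7.1 kcal/mol, with eight of ten between +5.9 kcal/mol and +8.0 kcal/mol; among those counted, this step lies inside that span. Given a further step of the class, add 7.1 kcal/mol to the value at B3LYP-D3(BJ)/def2-SVP, and the result estimates its reaction energy at B3LYP-D3(BJ)/def2-TZVP, give or take 1.2 kcal/mol (how far the span above reaches from its median); that margin is on the change of level alone. This step by the rule: -48.7 kcal/mol plus 7.1 kcal/mol comes to -41.6 kcal/mol, against -41.0 kcal/mol at B3LYP-D3(BJ)/def2-TZVP, 0.6 kcal/mol away, inside the margin.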